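`[N:3]1([C:1]([C:4](C)(C)C)=O)[CH2:6][CH2:7][CH:9]([CH2:5]N2CCC(CC2)c2noc3c2ccc(F)c3)[CH2:8][CH2:2]1`

A piperidine ring acylated on its nitrogen is joined through a methylene carbon, C5, to the nitrogen of a second piperidine ring, and the carbon opposite that nitrogen carries a benzisoxazole, in which an isoxazole ring is fused to a benzene ring bearing fluorine. The molecule is drawn here: `[N:3]1([C:1]([C:4](C)(C)C)=O)[CH2:6][CH2:7][CH:9]([CH2:5]N2CCC(CC2)c2noc3c2ccc(F)c3)[CH2:8][CH2:2]1`

What happens here is a piperidine ring moving out of its chair. The moving part is the acylated ring, C2-C8-C9-C7-C6-N3, and the second piperidine and the benzisoxazole stand outside it. Both energies and geometries were produced by OrbMol v2, a neural network potential.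

N3 carries no hydrogen; it is bonded to C2, to C6 and to the carbonyl carbon C1, and the link C1-N3 is an amide bond. C1 in turn is bonded to C4, the quaternary centre of a tert-butyl group. Across the ring from N3, C9 carries C5 and with it the whole remainder of the molecule.

The drawing leaves several matters open. Which way does C5 stand on C9 at the start, and what form does the ring reach? Does the geometry at N3 change as the ring moves, and does the amide unit go out of plane? Does the ring pucker more deeply along the way? What energy does the motion cost, and where does its end lie relative to its start?

C5 on C9 is equatorial in the starting chair. The ring sets out as a chair and ends as a boat-like form. At the saddle point the total of the bond angles around N3 comes to 358°; it is about 350° in the chair and about 360° in the boat-like form. At the saddle point the departure from flat about C1-N3 comes to about 25°. In the chair the ring's puckering amplitude is 0.56 Å, at the transition state 0.56 Å, in the boat-like form 0.70 Å. The potential was trained to match ωB97M-V in def2-TZVPD.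

These geometries belong to a single path, and the energies along that path now follow. Numbers mean gas-phase electronic energy, counted from the first minimum. The path from the chair passes through a saddle point 8.7 kcal/mol above the start. The path started from one initial conformer. The boat-like form is held by a barrier of 5.3 kcal/mol for the way back. The end lies 3.4 kcal/mol above the start. The inverted chair lies beyond this step and was left out.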